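Bonds to make and break in `COC(=O)[C:8]([C:5](C[Si](C)(C)C)=[CH2:3])=[N+:7]=[N-:9]>>COC(=O)[C:8]1=[C:5](C[Si](C)(C)C)[CH2:3][N:9]=[N:7]1`: C3-N9 is the one to make, joining the methylene end of the vinyl group to the terminal diazo nitrogen, and no bond is drawn as breaking. The step drawn here, read from left to right, is a 1,5-electrocyclisation of a vinyldiazo compound to a 3H-pyrazole.

Notes on the left side: this is one open-chain molecule, `[CH2:3]=[C:5](C[Si](C)(C)C)[C:8](=[N+:7]=[N-:9])C(=O)OC`, a methyl ester carrying the diazo group on C8. N7 is the inner diazo nitrogen, with the formal plus charge, and N9 is the terminal one, with the formal minus charge. Notes on the right side: this is again one molecule, `COC(=O)[C:8]1=[C:5](C[Si](C)(C)C)[CH2:3][N:9]=[N:7]1`, an isomer of the left side, with the same atoms in a new connection. It holds a five-membered ring of three carbons and two nitrogens. C3-C5 drops to a single bond, and C5-C8 rises to a double bond. The link between C8 and N7, drawn double on the left, is drawn single on the right. N7 and N9 carry no formal charge in the product. At the reacting atoms, C8 bears the methyl ester group, C5 bears the trimethylsilylmethyl group, and C3 bears two hydrogens.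

The two reaction energies told here are taken between the reactant and the product, each at its lowest located minimum, as the product side's energy less the reactant side's; the geometries, the harmonic frequencies and the energies all come from one level, B3LYP-D3(BJ)/def2-SVP in the gas phase; in this class one molecule becomes another; 298.15 K, every species an ideal gas at 1 atm. This step has an electronic reaction energy of -6.9 kcal/mol; in free energy it stands at -4.2 kcal/mol: a correction of +2.7 kcal/mol. The correction splits into +0.4 kcal/mol from zero-point energy and thermal enthalpy and +2.3 kcal/mol from the entropy term. Class aside, over 14,077 computed steps in which one molecule becomes another, none larger than 26 non-hydrogen atoms, the median of the corrections is 0.0 kcal/mol and four in five fall between -1.7 kcal/mol and +2.8 kcal/mol; for a step whose class is not counted, that gives: the electronic reaction energy as it stands, margin 2.8 kcal/mol. +1.8 kcal/mol is the median correction of 97 counted steps of this one class; four in five of them lie from +1.0 kcal/mol to +2.4 kcal/mol; the step told here stands over that range. The reaction energy in free energy of a further step of this class is estimated by its electronic reaction energy plus 1.8 kcal/mol, the margin being 0.8 kcal/mol, as far as that range reaches from the median; both margins are on the correction between the two kinds of energy, neither on the level's own error. This step by the coarser rule: -6.9 kcal/mol unchanged, against -4.2 kcal/mol from the calculation, a gap of 2.7 kcal/mol, inside that rule's margin of 2.8 kcal/mol. With the class known, -6.9 kcal/mol plus 1.8 kcal/mol comes to -5.1 kcal/mol, which leaves 0.9 kcal/mol to the computed -4.2 kcal/mol, outside the class's margin of 0.8 kcal/mol; of the two the class's rule lands nearer.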